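In `C=[C:1](C)[CH3:7].N[NH2:6]>>C=[C:1](C)[NH:6]N.[CH4:7]`, C1 carries a methylene group through a double bond and two methyl groups, one of which is C7, while N6 carries an amino group and two hydrogens, one of which is H6. A class here gathers steps in which the same bonds change; in this step a carbon-hydrogen bond forms, a carbon-nitrogen bond forms, a carbon-carbon bond breaks and a hydrogen-nitrogen bond breaks; its fellow members are steps that start from two molecules, from a public data set, recomputed here. The class takes in which changing bonds share an atom and leaves out all else in a structure; in size the members go up to 10 non-hydrogen atoms. One reactant, `C=[C:1](C)[CH3:7]`, is isobutene, an alkene whose disubstituted carbon is C1; C7 is a saturated carbon with three hydrogens and its single bond to C1. The other, `N[NH2:6]`, is hydrazine: two nitrogens joined by a single bond, each with two hydrogens, and N6 is one of the pair. Two bonds break: C7-C1, which takes the methyl group C7 off C1, and N6-H6, which takes H6 off the nitrogen. Two bonds form: C7-H6, which places H6 on C7, and C1-N6, which joins the nitrogen to the alkene carbon. At the saddle point the reacting atoms C1, C7, H6 and N6 form a ring of four atoms. The products are `[CH4:7]`, methane, in which C7 now bears four hydrogens, and `C=[C:1](C)[NH:6]N`, a hydrazine in which N6 bears C1, one hydrogen and the amino group. Gas phase, electronic energies, barriers from the separated molecules; the geometries come from B3LYP-D3(BJ)/def2-SVP. 80.7 kcal/mol at B3LYP/def2-SVP, 74.9 kcal/mol at B3LYP-D3(BJ)/def2-SVP: this step's barrier moves by -5.8 kcal/mol between the two. For that change the class's median is -6.2 kcal/mol over 90 steps computed alike; eight of ten lie between -7.7 kcal/mol and -4.5 kcal/mol; this step lies inside that span. Take the barrier at B3LYP/def2-SVP of a next step computed alike and add the median of its class; the barrier at B3LYP-D3(BJ)/def2-SVP should lie within 1.7 kcal/mol of that: of the steps counted, eight of ten or more bear that out. This step itself: 80.7 kcal/mol at B3LYP/def2-SVP against 74.9 kcal/mol at B3LYP-D3(BJ)/def2-SVP, 5.8 kcal/mol apart; with the median added 74.5 kcal/mol, 0.4 kcal/mol apart: within the allowance. The 90 steps counted include this step.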